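What can be read off the drawings before any energy is asked for? In `OC/[CH:9]=[NH+:4]\[CH2-:8]` the nitrogen N4 carries a formal positive charge and one hydrogen, and it stands between two carbons. C8 is a bare methylene end with a formal negative charge. C9 bears one hydrogen and a hydroxymethyl group. In `C=[CH:6]N` the carbon C6 holds an amino group, the hydrogen H6 and a double bond to a terminal methylene carbon.

The product `C=[C:6](N)[CH2:8][NH:4][CH2:9]CO` shows what has to happen. C8-C6 forms, C9-H6 forms, and C6-H6 breaks. The double bond at C6 and its amino group are drawn unchanged, and the hydroxymethyl group stays on C9. At the saddle point the reacting atoms C6, C8, N4, C9 and H6 form a ring of five atoms.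

The geometry of that saddle point, and of the minima on both sides, was optimised at B3LYP-D3(BJ)/def2-SVP in the gas phase; every other level is a single point on those structures. A sceptic now has to know what a stated barrier refers to, and the convention comes next: energies are given in electronic energy at B3LYP-D3(BJ)/def2-SVP in the gas phase, unless something else is named, and a barrier is counted from the separated molecules.

How high is the barrier at the geometry's own level? The optimisation leads to a barrier of 23.3 kcal/mol in electronic energy above the separated molecules at B3LYP-D3(BJ)/def2-SVP in the gas phase. What does the same hybrid give when its dispersion term is left away? The single points yield a barrier of 29.5 kcal/mol in electronic energy above the separated molecules at B3LYP/def2-SVP//B3LYP-D3(BJ)/def2-SVP in the gas phase. And with a different functional and a triple-zeta basis set? One such level returns a barrier of 27.7 kcal/mol in electronic energy above the separated molecules at M06-2X/def2-TZVP//B3LYP-D3(BJ)/def2-SVP in the gas phase. The remaining level shows a barrier of 26.7 kcal/mol in electronic energy above the separated molecules at ωB97M-V/def2-TZVP//B3LYP-D3(BJ)/def2-SVP in the gas phase.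

How far does each of these stand from the geometry's own level, and in which direction? Taken in the same order, going from B3LYP-D3(BJ)/def2-SVP to B3LYP/def2-SVP//B3LYP-D3(BJ)/def2-SVP, in electronic energy in the gas phase, raises the barrier, counted from the separated molecules, by 6.1 kcal/mol. Next, going from B3LYP-D3(BJ)/def2-SVP to M06-2X/def2-TZVP//B3LYP-D3(BJ)/def2-SVP, in electronic energy in the gas phase, raises the barrier, counted from the separated molecules, by 4.4 kcal/mol. Finally, going from B3LYP-D3(BJ)/def2-SVP to ωB97M-V/def2-TZVP//B3LYP-D3(BJ)/def2-SVP, in electronic energy in the gas phase, raises the barrier, counted from the separated molecules, by 3.4 kcal/mol.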